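In `[H]/[N:5]=[C:7]([O:3]C)/[C:6](C)=[C:1](/C)N>>C[O:3][C:1](C)(N)[C:6](C)=[C:7]=[NH:5]`, the bond to be made is C1-O3 and the bond to be broken is C7-O3. The steps of one class all share one pattern of changing bonds between the same elements; in this step a carbon-oxygen bond forms, a carbon-oxygen bond breaks, a carbon-carbon single bond becomes a double bond and a carbon-carbon double bond becomes a single bond; the members are steps that start from one molecule, taken from two public data sets and computed anew. Membership goes by the changing bonds and by which of them share an atom, not by what else the molecule bears; the largest member has 10 non-hydrogen atoms. The reactant is an open chain whose backbone runs N5, C7, C6, C1, and its two double bonds lie between N5 and C7 and between C6 and C1. N5 bears one hydrogen. C7 bears the methoxy group, attached through O3, whose other bond goes to a methyl group. C6 bears a methyl group, and C1 bears a methyl group and an amino group. C7 and C1 are both bonded to C6 and have no bond to each other, and O3 is the atom that changes its carbon partner in the step: it starts on C7 and ends on C1. In the same step, C6-C1 drops to a single bond and C7-C6 rises to a double bond. At the saddle point, O3, C1, C6 and C7 form a ring of four atoms, with N5 outside it. The product is a ketenimine. New in it are the cumulated double bonds at C7, which bears C6 and N5 and nothing else, and C1 is a saturated carbon that bears the methoxy group, the amino group, a methyl group and C6. The two barriers told here count from the minimum at the reactant end of the path; in this class one molecule passes through the saddle point; all at B3LYP-D3(BJ)/def2-SVP, geometries and harmonic frequencies too, as an ideal gas at 298.15 K and 1 atm. To the electronic barrier are added the changes in zero-point energy and thermal enthalpy and the entropy term, which is minus the temperature times the change in entropy. The electronic barrier of this step, 55.1 kcal/mol, becomes 53.0 kcal/mol in free energy: the correction amounts to -2.1 kcal/mol. The class is counted over 284 steps: their median correction is -2.2 kcal/mol, and four in five of them fall between -3.3 kcal/mol and -0.7 kcal/mol; the step told here lies inside that range. With 2.2 kcal/mol taken off, the electronic barrier met the barrier in free energy within 1.5 kcal/mol in at least four of five counted steps; the same serves for a further step of the class. For this step the median correction gives 52.9 kcal/mol, the computed barrier 53.0 kcal/mol: a gap of 0.1 kcal/mol, inside the margin.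

How often such an estimate holds was counted on some computed cases of the class; for further cases it may hold less often.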